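`C/[CH:4]=[CH:5]/[CH:3]=[CH2:7].C[C:6]#[C:9]C#N>>C[C@@H:4]1[CH:5]=[CH:3][CH2:7][C:6](C)=[C:9]1C#N`

`CS/[CH:4]=[CH:5]/[CH:3]=[CH2:7].C[C:6]#[C:9]C#N>>CS[C@@H:4]1[CH:5]=[CH:3][CH2:7][C:6](C)=[C:9]1C#N`

Each of the two reactions drawn here, read from left to right, is a Diels-Alder reaction with an alkyne as the dienophile.

The single change between the two structures is the group on C4: the methyl member has a methyl group there, and the methylthio member has a methylthio group, bound to C4 through sulfur. C4 is an end of the diene and gains a new carbon-carbon bond in the reaction, so the changed group stands directly on a reacting atom. In both members the diene is an open chain of four carbons with double bonds C4-C5 and C3-C7, and its other end, C7, is an unsubstituted methylene carbon. The partner is the same alkyne in both reactions: its triple bond joins C6, which bears a methyl group, to C9, which bears a cyano group. Two bonds form, C7-C6 and C4-C9, and no atom is lost from either molecule. C3-C5 rises to a double bond, C5-C4 drops to a single bond, and C7-C3 drops to a single bond. C6-C9 is a triple bond in the alkyne and a double bond in the product. Each product is a six-membered carbon ring with double bonds C3-C5 and C6-C9, a methylene group at C7 and a stereocentre at C4.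

Both members' barriers are counted from the separated molecules; both levels use one set of geometries, optimised at B3LYP-D3(BJ)/def2-SVP; the barriers are given in electronic energy, in the gas phase; which barrier is the lower is said only for gaps over 1.0 kcal/mol.

The methyl member comes to a barrier of 14.8 kcal/mol at B3LYP-D3(BJ)/def2-SVP, the methylthio member to one of 12.3 kcal/mol: the methylthio member has the lower barrier, by 2.5 kcal/mol.

At B3LYP-D3(BJ)/def2-TZVP the barrier is 17.7 kcal/mol for the methyl member and 15.4 kcal/mol for the methylthio member, a gap of 2.3 kcal/mol with the methylthio member as the lower.

The change from B3LYP-D3(BJ)/def2-SVP to B3LYP-D3(BJ)/def2-TZVP moves the methyl member's barrier by +2.9 kcal/mol and the methylthio member's by +3.1 kcal/mol; taken as the methylthio member's barrier less the methyl member's, the gap is -2.5 kcal/mol at B3LYP-D3(BJ)/def2-SVP and -2.3 kcal/mol at B3LYP-D3(BJ)/def2-TZVP, a move of 0.2 kcal/mol.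

With 215 pairs of 239 reactions of this class counted, the median size of a barrier's move is 2.5 kcal/mol, that of a gap's move 0.2 kcal/mol; 0.5 kcal/mol or less is the move of eight gaps in ten; where the gap is called at B3LYP-D3(BJ)/def2-SVP, in 138 pairs, the order holds at B3LYP-D3(BJ)/def2-TZVP in 124, turns in none and is too close to call in 14; the class's count takes in this pair too.

Where a further pair of the class comes in, the gap at B3LYP-D3(BJ)/def2-SVP stands for the gap at B3LYP-D3(BJ)/def2-TZVP, give or take 0.5 kcal/mol in eight cases of ten; a barrier by itself moves by 2.5 kcal/mol in the median, at least twice as far as a gap (0.2 kcal/mol); these numbers are on the change of level alone, not on how true either level is.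

This pair's own move of the gap, 0.2 kcal/mol, lies within the 0.5 kcal/mol that covers eight cases of ten; and the order stands: the lower barrier is the methylthio member's at B3LYP-D3(BJ)/def2-SVP and at B3LYP-D3(BJ)/def2-TZVP.

How often such an estimate holds was counted on some computed cases of the class; for further cases it may hold less often.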